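One bond has to be made and one has to be broken in `C/[C:6](=[CH:1]/[C:8](c1c(F)c(F)c(F)c(F)c1F)=[O:9])[O:3][SiH3:2]>>C[C:6](/[CH:1]=[C:8](/c1c(F)c(F)c(F)c(F)c1F)[O:9][SiH3:2])=[O:3]`. O9-Si2 forms. O3-Si2 breaks. The silyl group leaves O3 and arrives at O9, and these two oxygens sit at the ends of one chain: O3 on C6, O9 on C8, with C1 linking C6 and C8. C6 bears the methyl group and C8 the pentafluorophenyl ring, and neither substituent moves. The drawing also rearranges the chain between the oxygens: C6-O3 rises to a double bond, C1-C6 drops to a single bond, C8-C1 rises to a double bond, and O9-C8 drops to a single bond. The two sides are therefore isomers, differing in which oxygen carries the silyl group. The step drawn here, read from left to right, is a 1,5-shift of a silyl group between the two oxygens of a silyl enol ether of a 1,3-dicarbonyl compound.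

Two questions stand open. How high does the saddle point lie above the reactant, and what energy separates the two sides? A third concerns the method: how far do these numbers differ from one level of theory to another? The saddle point and the minima on both sides were optimised at B3LYP-D3(BJ)/def2-SVP, and the other levels discussed here are single points on those structures. The level is B3LYP-D3(BJ)/def2-SVP in the gas phase and the energies are given in electronic energy, unless something else is named; a barrier is counted from the reactant at its lowest located minimum.

At the level of the optimisation, the calculation finds a barrier in electronic energy above the reactant at its lowest located minimum at B3LYP-D3(BJ)/def2-SVP in the gas phase that comes to 5.6 kcal/mol. For the step as a whole, it yields a 0.0 kcal/mol reaction energy in electronic energy between the separate, relaxed molecules of the two sides at B3LYP-D3(BJ)/def2-SVP in the gas phase.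

The remaining two levels are taken one functional after another, beginning with the one nearest in name, and the discussion concerns this one saddle point alone. The first single point yields a barrier in electronic energy above the reactant at its lowest located minimum at B3LYP/6-31G(d)//B3LYP-D3(BJ)/def2-SVP in the gas phase that comes to 5.2 kcal/mol. For the step as a whole, that level has a 0.4 kcal/mol reaction energy in electronic energy between the separate, relaxed molecules of the two sides at B3LYP/6-31G(d)//B3LYP-D3(BJ)/def2-SVP in the gas phase. Going from B3LYP-D3(BJ)/def2-SVP to B3LYP/6-31G(d)//B3LYP-D3(BJ)/def2-SVP, in electronic energy in the gas phase, moves the barrier, counted from the reactant at its lowest located minimum, by 0.4 kcal/mol, which counts as about the same.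

The second single point uses a different functional and basis set, and it yields a barrier in electronic energy above the reactant at its lowest located minimum at ωB97X-D/def2-TZVP//B3LYP-D3(BJ)/def2-SVP in the gas phase that comes to 6.5 kcal/mol. For the step as a whole, this level has a -0.1 kcal/mol reaction energy in electronic energy between the separate, relaxed molecules of the two sides at ωB97X-D/def2-TZVP//B3LYP-D3(BJ)/def2-SVP in the gas phase. Going from B3LYP-D3(BJ)/def2-SVP to ωB97X-D/def2-TZVP//B3LYP-D3(BJ)/def2-SVP, in electronic energy in the gas phase, moves the barrier, counted from the reactant at its lowest located minimum, by 0.9 kcal/mol, which counts as about the same.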